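Here is the step, drawn from start to end: `[Pd+:1](<-[OH:4][B-:5](O)([c:2]1ccc(F)cc1)O)(<-[P:6](C(C)(C)C)(C)C(C)(C)C)[c:3]1c(n(nc1)C)C(Nc1cc2c([nH]c(n2)-c2ccccc2)cc1)=O>>[Pd:1](<-[OH:4][B:5](O)O)(<-[P:6](C(C)(C)C)(C(C)(C)C)C)([c:2]1ccc(F)cc1)[c:3]1c(n(C)nc1)C(Nc1ccc2c(c1)nc([nH]2)-c1ccccc1)=O`. The origin of the structures and energies is OrbMol v2, which is a neural network potential. Start at the phenyl ring on the far end of the start form. It sits on the carbon between the nitrogens of a benzimidazole, whose benzo ring carries an amide nitrogen. The amide carbonyl leads to a pyrazole ring with a methyl on its nitrogen, and the next ring carbon along, C3, is bonded to the cationic Pd1. The phosphine is di-tert-butylmethylphosphine, bound through P6. The last atom drawn on Pd1 is O4, a hydroxyl oxygen bonded to the anionic B5, which also holds further hydroxyl groups and the fluorophenyl ring through C2. The drawing leaves it out, but C2 bridges B5 and Pd1 from the start. What happens here is an aryl transfer from boron to palladium (a transmetalation). The bond Pd1-C2 is completed, and C2-B5 is lost. This is one step of the cycle, from a complex treated as already formed.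

The forecaster, given only the drawing, saw a cationic palladium carrying the pyrazolyl carbon, a strongly donating phosphine and the boronate oxygen, with the ipso carbon already leaning toward the metal, and judged that much of the organizing had been paid for. The ring of palladium, oxygen, boron and carbon looked pre-formed, so the step only had to slide C2 from boron to palladium. The electron-rich fluoroaryl group on anionic boron, its carbon-boron bond weakened by the tetrahedral charge, pointed to a low barrier, though ring strain and the loss of a good carbon-boron bond kept it from vanishing. At the transition state the forecaster pictured C2 already near its final contact with palladium, a little long of a finished bond, and the carbon-boron bond only partly stretched, in a fairly early transfer with clear bridging by the ipso carbon. The product looked like a neutral diaryl palladium holding neutral boric acid weakly through O4. In the gas phase, the collapse of the charge separation, a strong new palladium-aryl bond and the return of boron to a planar trioxy environment all argued for a clearly downhill step.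

Now for what the calculation found. Gas-phase electronic energy is meant, measured from the starting form. The step has a 10.1 kcal/mol barrier. The barrier rests on one starting conformer. The forecast of 10.0 kcal/mol for the barrier came out 0.1 kcal/mol too low. The end lies 7.8 kcal/mol below the start. The same profile gives a barrier of 17.9 kcal/mol for the way back. The guess for end minus start, -20.0 kcal/mol, came out 12.2 kcal/mol too low.

On to the geometry. At the saddle point the four atoms on Pd1 pair off, C2 across from P6 and O4 across from C3. In the form it leaves Pd1-C2 is 2.34 Å, at the transition state 2.14 Å, in the form it reaches 2.05 Å. For the forming bond at the transition state the forecast was 2.20 Å, 0.06 Å too long. In the form it leaves C2-B5 is 1.65 Å, at the transition state 2.00 Å. The guess of 1.85 Å for the breaking bond at the saddle point was 0.15 Å too short. The remaining coordinates fill in the picture. The angle Pd1-C2-B5 is 85° in the form it leaves and 77° at the saddle. B5-O4 is 1.56 Å in the form it leaves, 1.48 Å at the transition state and 1.40 Å in the form it reaches. In the form it leaves the total of the angles between the oxygens at B5 is 329°, at the saddle point 343°, in the form it reaches 360°. At the transition state Pd1-C3 reads 1.98 Å; it is 1.98 Å in the form it leaves and 1.97 Å in the form it reaches. Pd1-P6 passes from 2.27 Å through 2.33 Å at the saddle to 2.41 Å. The potential stands in for ωB97M-V with def2-TZVPD.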